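Which bonds change in the step `C[C-:5]([CH:1]=[CH2:2])[N+:7]#[C:6]C>>C[C:5]1=[CH:1][CH2:2][C:6](C)=[N:7]1`, and how high is its barrier? The reactant has a methyl group and a vinyl group on C5, which bears the formal negative charge. Next to C5 stands N7, with the formal positive charge and a triple bond to C6, and C6 carries the second methyl group. The vinyl group runs from C1, with one hydrogen, to the methylene end C2. As drawn, from left to right, this step is a 1,5-electrocyclisation of a C-vinyl nitrile ylide. The new bond C6-C2 closes a five-membered ring, the neutral product `C[C:5]1=[CH:1][CH2:2][C:6](C)=[N:7]1`. C1-C2 drops to a single bond, C5-C1 rises to a double bond, and the triple bond from N7 to C6 becomes a double bond; both formal charges are gone. B3LYP-D3(BJ)/def2-SVP, gas phase, for energies, geometries and harmonic frequencies alike; in this class one molecule passes through the saddle point, and both barriers count from the reactant at its lowest located minimum. Zero-point energy is what a molecule's vibrations keep at absolute zero; a barrier takes in its change from starting point to saddle point. With zero-point energy the barrier of this step reads 12.7 kcal/mol, in electronic energy 13.3 kcal/mol: they differ by the correction, -0.6 kcal/mol. 73 steps of the class are counted: their median correction is -0.5 kcal/mol, and four of five run from -0.6 kcal/mol to -0.3 kcal/mol; this step's correction lies at the lower end of that range. With only the electronic barrier of a further step in hand: take off 0.5 kcal/mol, keep 0.2 kcal/mol as margin; at least four of five counted steps lay inside. Applied here the rule yields 12.8 kcal/mol, the calculation 12.7 kcal/mol; that leaves 0.1 kcal/mol, which is inside the margin.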